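Which bonds are made and broken in `c1c(cc(c([c:1]1)N(C(=O)C)C[CH:7]=[CH2:2])Sc1c([N+]([O-])=O)cccn1)Br>>[N+](=O)(c1c(nccc1)Sc1cc(c[c:1]2[C@H:7](CN(C(C)=O)c12)[CH2:2])Br)[O-]`? C7-C1 forms, and no bond breaks. C2-C7 becomes single.

In kind, the step is an attack of an aryl radical on an allyl group that closes a five-membered ring.

What stands on the reacting atoms? C1 is the radical carbon of the benzene ring, and one of its ring neighbours is the carbon that bears the nitrogen. That nitrogen also carries an acetyl group and the allyl chain, in which a methylene joins it to C7. C7 carries one hydrogen and is doubly bonded to the terminal carbon C2. Elsewhere on the benzene ring stand a bromine and a sulfur, and the sulfur is joined to a pyridine ring bearing a nitro group.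

What does the product look like? The new ring holds C1, C7, the methylene, the nitrogen and the ring carbon that bears it. C7 is a ring member with one hydrogen, and C2 is a methylene radical outside the ring.

How far apart are C7 and C1 at the transition state, and what has become of C2-C7 there? The calculation shows C7-C1 of length 2.30 Å at the saddle point, and the product shows C7-C1 measuring 1.52 Å in the path's last minimum. Across the three structures, C2-C7 has a C2-C7 length of 1.32 Å at the reactant end, a C2-C7 distance of 1.34 Å in the transition structure and a C2-C7 distance of 1.48 Å at the end of the path.

How large is the barrier, and where does the step finish? For the energies, gas-phase electronic energy is meant, measured from the path's first minimum. Coordinates and energies were computed with OrbMol v2, a neural network potential. Closing the ring carries a barrier that comes to 4.4 kcal/mol. The step comes out with a -32.6 kcal/mol reaction energy between the path's two minima. The path began from one initial conformer. The potential aims to copy ωB97M-V in def2-TZVPD.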